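In `N[CH:4]=[N+:1]=[CH-:9]` the carbon C4 bears an amino group and one hydrogen and is doubly bonded to the positively charged nitrogen N1, which in turn is doubly bonded to the negatively charged terminal carbon C9. In `C[CH2:3]O` the carbon C3 carries a methyl group, a hydroxyl group and the hydrogen H3. The product `C[CH:3](O)[CH:4](N)[N:1]=[CH2:9]` tells which bonds must change. C3-H3 breaks, C9-H3 forms, and C4-C3 forms. C4-N1, drawn double in the reactant, drops to a single bond, and the formal charges on N1 and C9 are gone. All of this is drawn as one step, and at the saddle point the reacting atoms C3, H3, C9, N1 and C4 form a ring of five atoms. The saddle point and the minima on both sides were optimised at B3LYP-D3(BJ)/def2-SVP in the gas phase; every other level enters as a single point on those geometries. How high is the climb to this saddle point, and by how much does the number move when the level is changed? For what comes next, energies are given in electronic energy at B3LYP-D3(BJ)/def2-SVP in the gas phase, unless something else is named, and a barrier is counted from the separated molecules. The shifts are told ahead of the barriers. Going from B3LYP-D3(BJ)/def2-SVP to B3LYP/def2-SVP//B3LYP-D3(BJ)/def2-SVP, in electronic energy in the gas phase, raises the barrier, counted from the separated molecules, by 5.5 kcal/mol. For the other level, going from B3LYP-D3(BJ)/def2-SVP to ωB97M-V/def2-TZVP//B3LYP-D3(BJ)/def2-SVP, in electronic energy in the gas phase, raises the barrier, counted from the separated molecules, by 5.2 kcal/mol. Now the barriers themselves. For the geometry's own level the calculation gives a barrier in electronic energy above the separated molecules at B3LYP-D3(BJ)/def2-SVP in the gas phase that comes to 24.5 kcal/mol. The single points on the same set of geometries then give a barrier in electronic energy above the separated molecules at B3LYP/def2-SVP//B3LYP-D3(BJ)/def2-SVP in the gas phase that comes to 30.0 kcal/mol. The remaining single points give a barrier in electronic energy above the separated molecules at ωB97M-V/def2-TZVP//B3LYP-D3(BJ)/def2-SVP in the gas phase that comes to 29.7 kcal/mol.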